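Start with what sits at the reacting atoms. In the azide `C=C[N:9]=[N+:6]=[N-:3]` a vinyl group is bonded to N9, at one end of the chain of nitrogens; N3 at the other end carries nothing else, with N6 between them. The azide is drawn with a formal plus charge on N6 and a formal minus charge on N3. In the alkyne `[CH:5]#[C:8]Cc1ccoc1` C5 is the terminal carbon and carries a hydrogen, while C8 carries a methylene group that leads to a furan ring. Full step with labels: `C=C[N:9]=[N+:6]=[N-:3].c1cc(C[C:8]#[CH:5])co1>>C=C[n:9]1[n:6][n:3][c:8](Cc2ccoc2)[cH:5]1`. The step drawn here, read from left to right, is a 1,3-dipolar cycloaddition of an azide to an alkyne.

Two bonds form: N9-C5 and N3-C8. That pairing puts the nitrogen with the vinyl group on the carbon with the hydrogen, and N3 on the carbon with the methylene group. The product `C=C[n:9]1[cH:5][c:8](Cc2ccoc2)[n:3][n:6]1` has a five-membered triazole ring with no formal charges, and its vinyl and furylmethyl groups stand on N9 and C8, with C5 between them. C5-C8, a triple bond in the alkyne, is drawn as a ring bond of the triazole. N9-N6 and N6-N3, cumulated double bonds in the azide, are drawn as ring bonds too.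

Every structure stays as optimised in the gas phase; a solvent model changes the energy alone; barriers are told in electronic energy, at B3LYP-D3(BJ)/def2-SVP; as its zero a barrier has the separated molecules. This step's barrier stands at 15.9 kcal/mol in a conductor-like polarizable continuum model of acetonitrile and at 14.6 kcal/mol in the SMD (solvation model based on density) continuum model of acetonitrile, a shift of -1.3 kcal/mol with the change of model. Across the 465 steps counted in this class, eight of ten shifts lie from -1.3 kcal/mol to -0.8 kcal/mol, around a median of -1.1 kcal/mol; this step, itself counted, lies at the lower edge of that span. With a further step of the class in view, the class's rule gives that step's barrier in the SMD model of acetonitrile as the one in the conductor-like model of acetonitrile less 1.1 kcal/mol; the margin on that is 0.3 kcal/mol (so far does the span reach from its median); the margin takes up the spread of the shift: how near a continuum model comes to a real solvent is another matter. Taking this step as the case, 15.9 kcal/mol less 1.1 kcal/mol is 14.8 kcal/mol, beside 14.6 kcal/mol computed in the SMD model of acetonitrile, so that 0.2 kcal/mol lies between the two, inside the margin; with nothing taken off the gap would be 1.3 kcal/mol.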